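Before any number, what can be read off the structures? The ring `C[c:2]1[n:10][n:3][cH:6][n:5][n:1]1` has six atoms and stands in both members. It carries a methyl group on C2 and a hydrogen on C6. Its partner is `[CH2:11]=[C:8](C)S(C)(=O)=O` in one member and `[CH2:11]=[C:8](C)C` in the other. Each alkene has a methylene end, C11, and a substituted end, C8. C8 carries a methyl group in both members, and its other group is the one that varies: a methylsulfonyl group or another methyl group. Two bonds form, C2-C11 and C6-C8. The varied group sits directly on C8, an atom that gains a bond.

What should such a swap do? From the structures the forecaster reasoned that the ring would draw on the filled pi orbital of the alkene. It reasoned that the barrier should fall as the alkene gains electron density. A further methyl group on C8 was expected to push density into the double bond, and the methylsulfonyl group was expected to pull it out. The forecaster concluded that the methyl member would have the lower barrier, and it guessed a definite gap between the two.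

What follows is electronic energy at ωB97M-V/def2-TZVP on geometries from B3LYP-D3(BJ)/def2-SVP in the gas phase wherever nothing else is named, with each barrier counted from the separated molecules. On the direction: the blind forecast that the methyl member would have the lower barrier holds: the barrier in electronic energy above the separated molecules at ωB97M-V/def2-TZVP//B3LYP-D3(BJ)/def2-SVP in the gas phase for the methylsulfonyl member, 16.3 kcal/mol, is higher than that for the methyl member, 14.0 kcal/mol. As for the size, the blind forecast of 5.0 kcal/mol for the gap by which the methyl member would lie below the other, both barriers taken in electronic energy above the separated molecules at ωB97M-V/def2-TZVP//B3LYP-D3(BJ)/def2-SVP in the gas phase, came out 2.7 kcal/mol too large. What, stated directly, does the change of group do to the barrier? The barrier in electronic energy above the separated molecules at ωB97M-V/def2-TZVP//B3LYP-D3(BJ)/def2-SVP in the gas phase of the methylsulfonyl member lies 2.3 kcal/mol above that of the methyl member.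

What has to be known next is how each transition state is built. The bond orders are of Wiberg's kind, in the IAO basis and the charges are IAO charges, at B3LYP-D3(BJ)/def2-SVP. Where on the path do they lie? The transition state is early in both members. The group stands on C8. The bond to ask about next is C6-C8, and then C2-C11 at the other end of the alkene. How do these two compare within the methylsulfonyl member? At the transition state of the methylsulfonyl member, C2-C11 and C6-C8 are about equally far along. And across the pair, atom by atom? The two members are about the same in the share of its change in bond order that C2-C11 has made, the share of its change in bond order that C6-C8 has made, the charge on C2, the charge on C6 and the charge on C11, all at the transition state.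

What charge sits on C8, the atom that carries the group? The charge on C8 at the transition state of the methylsulfonyl member, -0.16 e, is more negative than that at the transition state of the methyl member, 0.07 e.

Where does the step end? The reaction energy in electronic energy between the separate, relaxed molecules of the two sides at ωB97M-V/def2-TZVP//B3LYP-D3(BJ)/def2-SVP in the gas phase for the methyl member, -24.7 kcal/mol, and that for the methylsulfonyl member, -24.4 kcal/mol, are about the same.

And what of the barriers from the method that supplied the geometries? The barrier in electronic energy above the separated molecules at B3LYP-D3(BJ)/def2-SVP in the gas phase for the methyl member, 9.8 kcal/mol, and that for the methylsulfonyl member, 9.8 kcal/mol, are about the same.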